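How high is the barrier of the step `COC[NH2+:4][BH3-:9].N#CC[N:1]=[CH2:7]>>COC[NH:4][BH2:9].N#CC[NH:1][CH3:7]`, and what does its transition state look like?

At first sight of the structures the forecaster reasoned that the cyanomethyl group on N1 would pull electrons away and make C7 more receptive to a hydride. That should make the barrier smaller. The same group should also make N1 less basic, which would slightly disfavour taking up the proton. On the borane side the forecaster argued that the methoxymethyl group on N4 would make the proton on N4 more acidic. That group was also thought to make the hydride on B9 somewhat less rich. The forecaster judged that these effects would largely offset, and it expected a barrier near a typical value for this kind of step.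

For the geometry, the forecaster expected B9-H9 to be noticeably stretched at the transition state. It reasoned that H4-N1 would still be long because the basicity of N1 would develop only as the carbon-nitrogen double bond gave way. The forecaster concluded that both new bonds would be partly formed and both old bonds partly broken, and that the transition state would sit centrally between reactant and product.

As drawn, from left to right, this step is a transfer of two hydrogens from an amine borane to an imine. Partner A is `[BH3-:9][NH2+:4]COC`, which bears H4, N4, H9 and B9, and partner B is `[CH2:7]=[N:1]CC#N`, which bears N1 and C7. In partner A, N4 carries a formal positive charge and B9 a formal negative charge, and the methoxymethyl group stands on N4. In partner B, N1 is joined to C7 by a double bond and carries the cyanomethyl group. On the product side neither N4 nor B9 carries a formal charge. As drawn, H4 leaves N4 for N1, and H9 leaves B9 for C7. The bonds H4-N1 and H9-C7 form, and the bonds H4-N4 and B9-H9 break. C7-N1 drops to a single bond.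

How high is the climb from the separated molecules? What follows is electronic energy with zero-point energy at ωB97M-V/def2-TZVP on geometries from B3LYP-D3(BJ)/def2-SVP in the gas phase, with each barrier counted from the separated molecules, wherever nothing else is named. The calculation gives an 8.5 kcal/mol barrier at ωB97M-V/def2-TZVP//B3LYP-D3(BJ)/def2-SVP in the gas phase, in electronic energy with zero-point energy, above the separated molecules. The blind forecast of 14.0 kcal/mol for the barrier in electronic energy with zero-point energy above the separated molecules at ωB97M-V/def2-TZVP//B3LYP-D3(BJ)/def2-SVP in the gas phase came out 5.5 kcal/mol too high. The step as a whole comes to a -32.2 kcal/mol reaction energy at ωB97M-V/def2-TZVP//B3LYP-D3(BJ)/def2-SVP in the gas phase, in electronic energy with zero-point energy, between the separate, relaxed molecules of the two sides. A continuum medium is the next question. At B3LYP-D3(BJ)/def2-SVP, in electronic energy, the SMD (solvation model based on density) continuum model of acetonitrile in place of the gas phase raises the barrier, counted from the separated molecules, by 10.3 kcal/mol. At B3LYP-D3(BJ)/def2-SVP, in electronic energy, the SMD (solvation model based on density) continuum model of toluene in place of the gas phase raises the barrier, counted from the separated molecules, by 4.8 kcal/mol.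

Now the geometry of the saddle point, beginning with the proton. The optimised structure has H4-N1 at 1.50 Å at the transition state. The forecast of 1.45 Å for H4-N1 came out 0.05 Å too short, which counts as a hit. The bond that H4 leaves appears as H4-N4 at 1.15 Å, against H4-N4 at 1.03 Å at the reactant end of the path. At boron, the starting structure has B9-H9 at 1.23 Å, and the saddle point has B9-H9 at 1.40 Å at the transition state. The forecast of 1.40 Å for B9-H9 came out exactly right, which counts as a hit. The carbon that receives H9 shows H9-C7 at 1.36 Å, with H9-C7 at 1.11 Å at the product end of the path as its end point.

Turning to the frontier orbitals, the gap from the HOMO of partner A to the LUMO of partner B at B3LYP-D3(BJ)/def2-SVP, 6.3 eV, is smaller than the gap from the HOMO of partner B to the LUMO of partner A at B3LYP-D3(BJ)/def2-SVP, 8.2 eV. How much charge has moved, and how far has each bond come? By bond order is meant the Wiberg bond order in the IAO basis, by charge the IAO charge, at B3LYP-D3(BJ)/def2-SVP. Between the two molecules, partner A has given up 0.26 e of charge at the transition state, and partner B has taken up 0.26 e of charge at the transition state. For the proton, H4-N1 has covered 28% of the way to its product bond order at the transition state, and H4-N4 has covered 27% of the way to its product bond order. For the hydride, H9-C7 has covered 49% of the way to its product bond order, and B9-H9 has covered 51% of the way to its product bond order. On average the four forming and breaking bonds stand at 39% of their change in bond order. The path has a single stage, with a synchronicity of 0.80 at the transition state. The blind forecast that the transition state would be central does not hold: the transition state is early.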